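`N#C[c:6]1[cH:5][cH:9]o[cH:3]1.c1csc([CH:1]=[O:8])c1>>N#C[C:6]1=[CH:5][C@@H:9]2O[C@H:3]1[O:8][C@@H:1]2c1cccs1`

`CO[c:6]1[cH:5][cH:9]o[cH:3]1.c1csc([CH:1]=[O:8])c1>>CO[C:6]1=[CH:5][C@@H:9]2O[C@H:3]1[O:8][C@@H:1]2c1cccs1`

Each of the two reactions drawn here, read from left to right, is a hetero-Diels-Alder reaction of a diene with a heterodienophile.

In both the cyano member and the methoxy member the aldehyde partner is the same: a thiophene ring carrying the aldehyde carbon C1, double-bonded to O8, on the ring carbon next to sulfur. In both the other partner is a furan, whose ring runs from the oxygen through C3, C6, C5 and C9 back to the oxygen; C3 and C9 are the two ends of its diene. Two bonds form in each reaction, C9-C1 and C3-O8, and none breaks. Within the reacting atoms, C1-O8 drops to a single bond, C9-C5 and C6-C3 drop to single bonds, and C5-C6 rises to a double bond. The one group that is changed stands on C6: a cyano group in the cyano member, a methoxy group in the methoxy member, attached through its carbon and its oxygen respectively. C6 forms no new bond itself; it is directly bonded to C3, which forms C3-O8. Each product is a bridged bicycle: the furan oxygen spans C3 and C9, C5 and C6 form a two-carbon bridge carrying the group, and O8 and C1 form the other bridge, with the thiophene ring on C1.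

At 1.0 kcal/mol or less a gap counts as too close to call; no structure is optimised anew for the other kind of energy: geometries and harmonic frequencies are those of B3LYP-D3(BJ)/def2-SVP; the two barriers have the same kind of zero: the separated molecules; the numbers compared are barriers at B3LYP-D3(BJ)/def2-SVP in the gas phase; a free energy here means 298.15 K and an ideal gas at 1 atm for every molecule; two freely moving molecules have become one body at the saddle point, which trades translation and rotation for vibration, and the free energy counts this trade where the electronic energy does not.

The barriers in electronic energy are 26.8 kcal/mol for the cyano member and 25.7 kcal/mol for the methoxy member, a gap of 1.1 kcal/mol with the methoxy member as the lower.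

In free energy the barrier is 41.0 kcal/mol for the cyano member and 39.8 kcal/mol for the methoxy member: the two lie 1.2 kcal/mol apart, and the methoxy member has the lower barrier.

Going from electronic energy to free energy, the barrier of the cyano member moves by +14.2 kcal/mol, that of the methoxy member by +14.1 kcal/mol; the gap between the two, counted as the methoxy member's barrier less the cyano member's, changes from -1.1 kcal/mol to -1.2 kcal/mol, by 0.1 kcal/mol.

Among 509 counted pairs that 516 reactions of the class form, by size, the median move is 15.2 kcal/mol for a barrier and 0.4 kcal/mol for a gap, and eight gaps of ten move by 0.7 kcal/mol or less; where the gap is called in electronic energy, in 357 pairs, the order holds in free energy in 325, turns in none and is too close to call in 32; this pair is among those counted.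

When a further pair of the class is taken up, carry the gap over from electronic energy to free energy unchanged and allow 0.7 kcal/mol, which covers eight cases of ten; against a gap's 0.4 kcal/mol, a barrier's own median move is 15.2 kcal/mol: twice as much or more; how true the harmonic treatment is lies outside these numbers.

With 0.1 kcal/mol, the move of this pair's gap lies within the allowance of 0.7 kcal/mol; and the order stands: the lower barrier is the methoxy member's in electronic energy and in free energy.

How often such an estimate holds was counted on some computed cases of the class; for further cases it may hold less often.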